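Handed `CC(=O)O[C:5]1=[CH:9][CH2:7]S[CH2:1]1>>CC(=O)O[c:5]1[cH:9][cH:7]s[cH:1]1.[H][H]`, the forecaster thought of two hydrogens leaving the ring as one hydrogen molecule. The step drawn here, read from left to right, is a loss of dihydrogen from a five-membered ring (a 1,4-elimination across the ring).

The ring holds five atoms: C1, the sulfur, C7, C9 and C5. The sulfur stands between C1 and C7. H1 is on C1, H7 is on C7, and the ester group is joined to C5 through an oxygen. The double bond of the reactant lies between C5 and C9. H7-H1 forms, and H7-C7 and C1-H1 break.

The forecaster reasoned that the cost would lie in stretching two carbon-hydrogen bonds before the new bond between the hydrogens had formed. The gain from the finished ring should pay back only part of that cost. The sulfur next to both reacting carbons should soften those bonds slightly and bring the barrier somewhat under that of an all-carbon ring. The forecaster judged the ester group a remote substituent that would make the two sides differ only slightly. C1-H1 was expected to be marginally the longer of the two bonds at the top of the climb. The forecaster expected both stretched bonds to be substantially but incompletely broken and the new bond to be advanced but unfinished, and it concluded that the transition state would sit in the middle of the path.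

Turning to the calculation, energies are given in electronic energy at ωB97M-V/def2-TZVP//B3LYP-D3(BJ)/def2-SVP in the gas phase, unless something else is named, and a barrier is counted from the minimum at the reactant end of the path. The saddle point has a single imaginary frequency of 1526i cm-1, and the path has a single stage. Keeping the structures of the saddle point and of the minima on both sides as B3LYP-D3(BJ)/def2-SVP gave them, the barrier in electronic energy above the minimum at the reactant end of the path in the gas phase is 61.6 kcal/mol at B3LYP-D3(BJ)/def2-SVP, 68.1 kcal/mol at B3LYP/6-31G(d), 66.0 kcal/mol at M06-2X/def2-TZVP, 67.9 kcal/mol at ωB97X-D/6-311+G(d,p) and 64.8 kcal/mol at ωB97M-V/def2-TZVP. The blind forecast of 42.0 kcal/mol for the barrier in electronic energy above the minimum at the reactant end of the path at ωB97M-V/def2-TZVP//B3LYP-D3(BJ)/def2-SVP in the gas phase was 22.8 kcal/mol too low. For the step from end to end, the calculation has a reaction energy of 17.4 kcal/mol in electronic energy between the minima at the two ends of the path at ωB97M-V/def2-TZVP//B3LYP-D3(BJ)/def2-SVP in the gas phase. Going from the gas phase to the SMD (solvation model based on density) continuum model of acetonitrile at B3LYP-D3(BJ)/def2-SVP, in electronic energy, moves the barrier, counted from the reactant at its lowest located minimum, by 0.7 kcal/mol, which counts as about the same.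

Now the bonds to hydrogen. The two that break start out as H7-C7 at 1.10 Å at the reactant end of the path and C1-H1 at 1.10 Å. The optimised structure has H7-C7 at 1.54 Å at the transition state. The forecast of 1.44 Å for H7-C7 was 0.10 Å too short, which counts as a hit. On the other side of the sulfur stands C1-H1 at 1.54 Å. The forecast of 1.46 Å for C1-H1 was 0.08 Å too short, which counts as a hit. H7-C7 at the transition state, 1.54 Å, and C1-H1, 1.54 Å, are about the same. For the new bond there is H7-H1 at 1.03 Å at the transition state, then H7-H1 at 0.76 Å at the product end of the path.

By bond order is meant the Wiberg bond order in the IAO basis, by charge the IAO charge, at B3LYP-D3(BJ)/def2-SVP. The three reacting bonds show H7-C7 with a bond order of 0.45 at the transition state, C1-H1 with a bond order of 0.44 and H7-H1 with a bond order of 0.45. Around the ring stand C7-C9 with a bond order of 1.28, C5-C1 with a bond order of 1.24 and C9-C5 with a bond order of 1.54. The charge on the leaving atoms runs from 0.14 e on H7 at the reactant end of the path to 0.00 e on H7 at the transition state, and from 0.15 e on H1 at the reactant end of the path to 0.01 e on H1 at the transition state. Of the stretching of the three forming and breaking bonds in the imaginary mode, H7-H1 makes up 48%.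

How far have the bonds come at the top? H7-C7 has covered 52% of the way to its product bond order at the transition state, and C1-H1 has covered 52% of the way to its product bond order. H7-H1 has covered 45% of the way to its product bond order. C1-H1 and H7-C7 are about equally far along at the transition state, and along the path C1-H1 and H7-C7 change together. The three bonds show a synchronicity of 0.95 at the transition state. On average the three forming and breaking bonds stand at 50% of their change in bond order at the transition state. The blind forecast that the transition state would be central holds: the transition state is central.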